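`C=C(C)[C@@H]1CC[C@H](C)[C@@H](CCC(C)=O)[C:3](=[O:5])C1.[IrH+:7]<-1<-2<-3<-4<-5([O:4]CC[NH:1]1C)<-[c]1([c]5([c]4(C)[c]3([c-]21C)C)C)C`

Next to Ir7 we write the hydride H7 and the chelate in which two methylene groups join O4 to N1, with a methyl group and H1 on N1, and its partner is a seven-membered ring ketone carrying O5 on C3, with a methyl group, an isopropenyl group and a side chain holding a second ketone on the ring: `C=C(C)[C@@H]1CC[C@H](C)[C@@H](CCC(C)=O)[C:3](=[O:5])C1.[IrH+:7]<-1<-2<-3<-4<-5([O:4]CC[NH:1]1C)<-[c]1([c]5([c]4(C)[c]3([c-]21C)C)C)C>>C=C(C)[C@@H]1CC[C@H](C)[C@@H](CCC(C)=O)[C@@H:3]([OH:5])C1.[Ir+:7]<-1<-2<-3<-45([N:1](CC[O:4]5)C)<-[c]5([c]1([c-]2(C)[c]4(C)[c]35C)C)C`. The ligands of Ir7 at the start include pentamethylcyclopentadienyl and an amino alkoxide. The charges drawn on the metal and on its ring cancel, and the complex is neutral. The drawing shows a transfer of two hydrogens, one from iridium and one from nitrogen, to a carbonyl group. In the drawing C3-H7 and O5-H1 form, and Ir7-H7 and N1-H1 break. Both geometries and energies rest on a neural network potential, OrbMol v2. At the start and at the end the two drawn molecules form a single complex.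

The forecaster had the structures, the type of step, the method and a remark on the start, and no number. The forecaster took N1-H1 to be acidified by coordination to the metal and H7 to be made more hydridic by the electron density that O4 pushed onto Ir7, and it pictured a concerted outer-sphere transfer through a six-membered ring of Ir7, H7, C3, O5, H1 and N1, with the hydride leading and the proton following as O5 gained charge. It took the start to be a hydrogen-bonded complex between N1-H1 and O5, which left the cost of bringing the partners together outside the barrier. The crowding of C3 against the methyl-rich ring seemed offset by the electron-rich hydride, and with only the developing contact between O5 and H1 to stabilise the charge separation in the gas phase, the forecaster settled on a modest barrier. The forecaster judged the product to be an unsaturated metal amido stabilised by nitrogen and oxygen donation, with a secondary alcohol able to hydrogen-bond back to it, and it reasoned that although new carbon-hydrogen and oxygen-hydrogen bonds compensated for the lost carbonyl pi bond, the metal gave up its hydride and its saturated count, which made the step mildly uphill. From a mildly uphill step the forecaster expected a central to somewhat late saddle, with Ir7-H7 stretching as C3 and H7 drew together.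

Now the lengths go on the board, hydride first. Ir7-H7 is 1.60 Å before the step and 1.92 Å in the transition structure. At the saddle point C3-H7 is 1.24 Å, after the step 1.10 Å. The guess of 1.76 Å for Ir7-H7 in the transition state was 0.16 Å too short. The guess of 1.50 Å for C3-H7 at the transition state lay 0.26 Å too long. N1-H1 is 1.02 Å before the step and 1.16 Å in the transition state. After the step O5-H1 reads 0.98 Å. The hydride still bridges metal and carbon at the saddle point, nearer to carbon, while the proton is on the move. The angle Ir7-H7-C3 is 147° in the transition structure. Next we follow the carbonyl and the chelate. O5-C3 moves from 1.22 Å before the step to 1.33 Å at the saddle point and to 1.42 Å after the step. Ir7-N1 is 2.16 Å before the step, 2.10 Å at the saddle point and 1.96 Å after the step. Ir7-O4 goes from 2.07 Å before the step to 2.02 Å at the transition state and to 1.97 Å after the step. OrbMol v2 approximates ωB97M-V/def2-TZVPD; a small network taught at this level on similar steps corrected the electronic energies. No length is given for O5-H1 in the transition state, where the method is less certain. The measure is gas-phase electronic energy, from the starting form. We locate a saddle point 17.2 kcal/mol above the start. The start is one located arrangement of the partners, in one conformer, which need not be the lowest. The forecast of 11.0 kcal/mol for the barrier lay 6.2 kcal/mol too low. The second minimum sits 2.4 kcal/mol above the first. The guess for the end minus the start, 5.0 kcal/mol, turned out 2.6 kcal/mol too high. The end form then faces a barrier of 14.8 kcal/mol for the way back. The electronic energies hold no zero-point energy. Only this one step of the cycle was calculated.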